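`FC(F)(F)[C:2]#[N+:1][O-:5].FC(F)(F)/[N:4]=[CH:6]/c1ccccc1`

One position changes across this series: the group on C2. Four groups are tried there, trifluoromethyl, methyl, bromo and vinyl, and each gives the member of that name. C2 is the end atom of a chain of three atoms, C2, N1 and O5, with a positive charge drawn on N1 and a negative charge on O5. The four molecules are drawn as `[O-][N+]#CC(F)(F)F`, `CC#[N+][O-]`, `[O-][N+]#CBr` and `C=CC#[N+][O-]`.

All four meet one partner, `FC(F)(F)/[N:4]=[CH:6]/c1ccccc1`, which holds a double bond between N4 and C6. N4 carries a trifluoromethyl group of its own, and this group stays the same in every member. C6 carries a phenyl ring and a hydrogen.

What do the two molecules do to each other? For the trifluoromethyl member the whole change is drawn as `FC(F)(F)[C:2]#[N+:1][O-:5].FC(F)(F)/[N:4]=[CH:6]/c1ccccc1>>FC(F)(F)[C:2]1=[N:1][O:5][C@H:6](c2ccccc2)[N:4]1C(F)(F)F`. C2-N4 forms and O5-C6 forms, and the chain and the double bond end up in one ring. C2-N1 drops to a double bond, and N4-C6 drops to a single bond. In all four members the reacting atoms C2, N1, O5, C6 and N4 form a ring of five atoms at the transition state.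

Where does the varied group sit relative to these atoms? It is bonded straight to C2, one of the two atoms of the chain that gain a new bond, and it stays on C2 in the product. The members divide by the atom that joins the group to C2. In the trifluoromethyl, methyl and vinyl members that atom is a carbon, and in the bromo member it is a bromine. Among the three carbon groups, the vinyl member has a double bond next to C2. The trifluoromethyl member has three fluorines on the carbon next to C2, where the methyl member has three hydrogens.

How high is the barrier to this ring closure, and does it change with the group on C2? What follows is electronic energy at ωB97M-V/def2-TZVP on geometries from B3LYP-D3(BJ)/def2-SVP in the gas phase wherever nothing else is named, with each barrier counted from the separated molecules. Across the four groups, in rising order of the barrier in electronic energy above the separated molecules at ωB97M-V/def2-TZVP//B3LYP-D3(BJ)/def2-SVP in the gas phase: the bromo member, 9.6 kcal/mol, and the methyl member, 10.0 kcal/mol, about the same; the vinyl member, 11.1 kcal/mol, and the trifluoromethyl member, 11.2 kcal/mol, about the same. The calculation finds a range of 1.6 kcal/mol between the lowest and the highest value of the barrier in electronic energy above the separated molecules at ωB97M-V/def2-TZVP//B3LYP-D3(BJ)/def2-SVP in the gas phase in the series.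

How far have the new bonds come at the top of that climb? Charges are IAO charges and bond orders are Wiberg bond orders in the IAO basis, at B3LYP-D3(BJ)/def2-SVP. For all the groups tried, the transition state is early in all four members. On average the two forming bonds stand at 26% of their change in bond order at the transition state of the trifluoromethyl member, and on average the two forming bonds stand at 26% of their change in bond order at the transition state of the bromo member. On average the two forming bonds stand at 30% of their change in bond order at the transition state of the methyl member, and on average the two forming bonds stand at 29% of their change in bond order at the transition state of the vinyl member.

Do C2-N4 and O5-C6 change evenly? In rising order of the synchronicity at the transition state: the trifluoromethyl member, 0.70; the bromo member, 0.82, and the vinyl member, 0.83, about the same; the methyl member, 0.92. Two members can be read bond by bond: at the transition state of the trifluoromethyl member, C2-N4 is further along than O5-C6, while at the transition state of the methyl member, C2-N4 and O5-C6 are about equally far along.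

Where does the charge stand at the two atoms of the carbon-nitrogen bond that is forming? N4 comes from the partner, which is the same in every member. In rising order of the charge on N4 at the transition state: the methyl member, -0.33 e, and the vinyl member, -0.32 e, and the bromo member, -0.31 e, about the same; the trifluoromethyl member, -0.28 e. C2 carries the varied group itself. In rising order of the charge on C2 at the transition state: the bromo member, -0.07 e; the trifluoromethyl member, 0.00 e; the vinyl member, 0.10 e, and the methyl member, 0.11 e, about the same.

Does the charge on C2 go along with the barrier here?

Among the four members, in two of the three pairs that differ in both, the lower barrier in electronic energy above the separated molecules at ωB97M-V/def2-TZVP//B3LYP-D3(BJ)/def2-SVP in the gas phase goes with the more negative charge on C2 at the transition state, in the other one with the more positive: the two do not go one way together; in one further pair the barrier differs though that charge does not.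

One quantity remains, the energy of the whole change from the separate molecules to the ring. For the four ring products, in rising order of the reaction energy in electronic energy between the separate, relaxed molecules of the two sides at ωB97M-V/def2-TZVP//B3LYP-D3(BJ)/def2-SVP in the gas phase: the bromo member, -42.7 kcal/mol; the trifluoromethyl member, -40.8 kcal/mol, and the methyl member, -40.1 kcal/mol, about the same; the vinyl member, -38.0 kcal/mol.

Does the reaction energy go along with the barrier here?

Among the four members, in every pair that differs in both, the lower barrier in electronic energy above the separated molecules at ωB97M-V/def2-TZVP//B3LYP-D3(BJ)/def2-SVP in the gas phase goes with the lower reaction energy between the separate, relaxed molecules of the two sides; in one further pair the barrier differs though the reaction energy does not.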